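The bonds to be made in `COC(=O)[C:4](S(C)(=O)=O)=[N+:9]=[N-:7].FC(F)[C:8]#[CH:3]>>COC(=O)[C@:4]1(S(C)(=O)=O)[N:9]=[N:7][C:8](C(F)F)=[CH:3]1` are C4-C3 and N7-C8, and the drawing marks none as broken. As drawn, from left to right, this step is a 1,3-dipolar cycloaddition of a diazo compound to an alkyne. The diazo compound `COC(=O)[C:4](=[N+:9]=[N-:7])S(C)(=O)=O` has its reacting carbon, C4, bound to three neighbours: the carbonyl carbon of a methyl ester group, the sulfur of a methylsulfonyl group, and N9. A chain of three atoms runs from C4 through N9 to N7; N9 carries the formal positive charge, and N7, at the end of the chain, carries the formal negative charge. In the alkyne `[CH:3]#[C:8]C(F)F`, C3 bears a hydrogen and stands at the end of the triple bond C3-C8, while C8 bears a difluoromethyl group. The new bond C4-C3 joins the diazo carbon to the alkyne carbon with the hydrogen. The new bond N7-C8 joins the end nitrogen to the alkyne carbon with the difluoromethyl group. Between them these two bonds close a five-membered ring of C4, N9, N7, C8 and C3 in the product `COC(=O)[C@@:4]1(S(C)(=O)=O)[CH:3]=[C:8](C(F)F)[N:7]=[N:9]1`. Within that ring, C3-C8 drops to a double bond. The link from C4 to N9 is drawn as a single bond in the product, where the diazo compound has a double bond, and the product carries no formal charges. C4 now has four neighbours, namely the ester carbon, the sulfur, N9 and C3, and it is drawn as a stereocentre. Barriers are told in electronic energy, at B3LYP-D3(BJ)/def2-SVP; the zero of every barrier is the separated molecules; nothing was optimised in a solvent model: the gas-phase geometries are kept, and the energy in such a model is computed on them as they are. The barrier of this step is 13.6 kcal/mol in the gas phase, 14.8 kcal/mol in a conductor-like polarizable continuum model of toluene, and the shift is +1.2 kcal/mol. Across the 739 steps counted in this class, eight of ten shifts lie from +0.1 kcal/mol to +1.7 kcal/mol, around a median of +1.0 kcal/mol; this step belongs to those counted and lies within that span. Should a further step of the class come up, add 1.0 kcal/mol to the value in the gas phase, and the result estimates that step's barrier in the conductor-like model of toluene, the margin being 0.9 kcal/mol (so far does the span reach from its median); the margin is as wide as the shift scatters in the class and says nothing of a model's accuracy; at 0.9 kcal/mol the margin is over half of the median's 1.0 kcal/mol: the rule says which way the barrier shifts rather than how far. This step's barrier by the rule is 13.6 kcal/mol plus 1.0 kcal/mol, which is 14.6 kcal/mol; the barrier computed in the conductor-like model of toluene is 14.8 kcal/mol, a distance of 0.2 kcal/mol, inside the margin; with nothing added the gap would be 1.2 kcal/mol.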